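`COC(=O)[CH:6]=[N+:1]=[N-:7].C[C:5]#[C:3]Br>>COC(=O)[C@@H:6]1[N:1]=[N:7][C:3](Br)=[C:5]1C`

`CC(=O)[CH:6]=[N+:1]=[N-:7].C[C:5]#[C:3]Br>>CC(=O)[C@@H:6]1[N:1]=[N:7][C:3](Br)=[C:5]1C`

The pair shown is made of two reactions of a single class: from left to right as drawn, a 1,3-dipolar cycloaddition of a diazo compound to an alkyne each time.

The single change between the two structures is the group on C6: a methoxycarbonyl group in the methoxycarbonyl member, an acetyl group in the acetyl member. On the left of each reaction stand two molecules. One is the diazo compound, with C6 carrying a hydrogen and that group and double-bonded to N1, and N1 double-bonded to the end nitrogen N7; N1 has a plus charge and N7 a minus charge. The other, in both members, is a bromoalkyne, with a methyl group on C5, bromine on C3 and a triple bond C5-C3. On the right stands one molecule, a five-membered ring of C6, N1, N7, C3 and C5, with no formal charges. Two new bonds close that ring: C6-C5 forms and N7-C3 forms. No drawn bond breaks outright. C6-N1 drops to a single bond, and C5-C3 drops from a triple to a double bond. The changed group sits directly on C6 on both sides, and C6 is an atom whose bonds change. The group is attached through its carbonyl carbon; the methoxy oxygen of the one group and the methyl carbon of the other lie two bonds from C6.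

In the solvent model no structure is relaxed again: reactants and products stand as optimised in the gas phase; for both members the reaction energy is taken between the separate, relaxed molecules of the two sides, right-hand side less left-hand side; two reaction energies within 1.0 kcal/mol of each other are too close to call; otherwise the more negative one is named as the lower; what is compared throughout is the electronic reaction energy at B3LYP-D3(BJ)/def2-SVP.

In the gas phase, -48.8 kcal/mol is computed as the reaction energy of the methoxycarbonyl member, -50.2 kcal/mol as that of the acetyl member, so that the acetyl member lies 1.4 kcal/mol lower.

For the reaction energy in a conductor-like polarizable continuum model of acetonitrile the calculation returns -50.0 kcal/mol for the methoxycarbonyl member and -49.9 kcal/mol for the acetyl member, 0.1 kcal/mol from each other: no lower member is named.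

Subtracting the methoxycarbonyl member's reaction energy from the acetyl member's gives the energy of a formal exchange: the acetyl member's reaction forwards, the methoxycarbonyl member's backwards.

The methoxycarbonyl member's reaction energy shifts by -1.2 kcal/mol between the gas phase and the conductor-like model of acetonitrile; the acetyl member's shifts by +0.3 kcal/mol; the difference was -1.4 kcal/mol and becomes +0.1 kcal/mol: a change of 1.5 kcal/mol.

For 329 pairs from 315 reactions of the class, by size, reaction energies shift by 1.0 kcal/mol in the median and differences change by 0.6 kcal/mol; eight in ten differences change by no more than 1.6 kcal/mol; for the 261 pairs that can be ranked in the gas phase, the ranking in the conductor-like model of acetonitrile is the same in 227, reversed in none and too close to call in 34; that count includes this pair.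

For one more pair from the class, the difference in the gas phase is kept as the estimate in the conductor-like model of acetonitrile, with 1.6 kcal/mol either way covering eight cases out of ten; the ranking is kept in 227 of 261 ranked pairs; single reaction energies are shifted more, but less than twice as much: 1.0 kcal/mol against 0.6 kcal/mol in the median; the accuracy of the continuum model is not what these counts test.

This pair's own difference changes by 1.5 kcal/mol between the two settings, within the rule's 1.6 kcal/mol; and a ranking is possible in the gas phase (the acetyl member lower) but not in the conductor-like model of acetonitrile.

How often such an estimate holds was counted on some computed cases of the class; for further cases it may hold less often.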